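Look at what the forecaster had on the desk, and you will see that it is what you have now: the structures, the list of bonds that change, the level, the medium and the question. It had not one number from the calculation. Here is the step as drawn: `CCC(=O)[C:6]([CH2:7][O:1][C:9](OC)=[CH2:3])=[CH2:2]>>CCC(=O)[C:6](=[CH2:7])[CH2:2][CH2:3][C:9](OC)=[O:1]`. The step drawn here, read from left to right, is a Claisen-type [3,3]-sigmatropic rearrangement of an allyl vinyl or allyl aryl ether, sulfide or amine.

What can you read off the drawing? On the left, O1 is bonded to C7 and to C9. C9 carries a methoxy group and a double bond to C3. C7 is bonded to C6, and C6 carries a double bond to C2 and the propanoyl group. Walk around from O1 and you pass C7, C6, C2, C3 and C9, which makes six atoms, and the two ends of that chain are C2 and C3. On the right, C3-C2 forms and O1-C7 breaks. C9-O1 rises to a double bond, and so does C7-C6. C3-C9 and C6-C2 each drop to a single bond. The product is a methyl ester, with the propanoyl group still on C6.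

What would you make of that, with no numbers at hand? The forecaster reasoned that the alkoxy group on C9 would stabilize positive character at C9 as O1-C7 loosened. It pictured a forming C3-C2 bond that would still be long and a breaking O1-C7 bond that would be stretched only moderately. The forecaster concluded that such a transition state should lie on the early side.

And the height of the climb? The arrangement to judge is the boat, with the six atoms lying roughly as in the boat form of cyclohexane and not as in its chair form. The forecaster assumed a chair barrier for a plain allyl vinyl ether as its base. It reasoned that the alkoxy group on C9 and the acyl group on C6 would lower that barrier slightly. It reasoned that the boat would push the figure back up, since a boat should bring those two groups into closer proximity than a chair.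

Now open the calculation. Barriers are counted from the reactant at its lowest located minimum; unless something else is named they are given in free energy (low modes after Grimme, 1 atm), in the gas phase, at ωB97M-V/def2-TZVP//B3LYP-D3(BJ)/def2-SVP. Take the step as a whole first: the calculation gives a -37.2 kcal/mol reaction energy in free energy (low modes after Grimme, 1 atm) between the separate, relaxed molecules of the two sides at ωB97M-V/def2-TZVP//B3LYP-D3(BJ)/def2-SVP in the gas phase. How high is the climb on the way there? The computed path has a barrier of 22.3 kcal/mol in free energy (low modes after Grimme, 1 atm) above the reactant at its lowest located minimum at ωB97M-V/def2-TZVP//B3LYP-D3(BJ)/def2-SVP in the gas phase. The blind forecast of 29.0 kcal/mol for the barrier in free energy (low modes after Grimme, 1 atm) above the reactant at its lowest located minimum at ωB97M-V/def2-TZVP//B3LYP-D3(BJ)/def2-SVP in the gas phase came out 6.7 kcal/mol too high.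

On to the geometry. How close do C3 and C2 come at the top? The path ends with a C3-C2 distance of 1.55 Å at the product end of the path, and the optimised structure on the way has a C3-C2 distance of 2.27 Å at the transition state. The forecast of 2.30 Å for C3-C2 came out 0.03 Å too long, which counts as a hit.

Now take the pair O1 and C7. The path begins with an O1-C7 distance of 1.44 Å at the reactant end of the path and passes through an O1-C7 distance of 1.72 Å at the transition state. The forecast of 1.95 Å for O1-C7 came out 0.23 Å too long.

Lengths are one measure, and you have two others. By bond order is meant the Wiberg bond order in the IAO basis, by charge the IAO charge, at B3LYP-D3(BJ)/def2-SVP. The path runs in one stage. The two bonds that form and break stand at C3-C2 with a bond order of 0.36 at the transition state and O1-C7 with a bond order of 0.59. Around the ring you find C9-O1 with a bond order of 1.27 and C7-C6 with a bond order of 1.22. Beside them stand C3-C9 with a bond order of 1.42 and C6-C2 with a bond order of 1.47.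

What about the charges on the two atoms that meet? C3 begins with a charge of -0.39 e on C3 at the reactant end of the path and reaches a charge of -0.37 e on C3 at the transition state. C2 begins with a charge of -0.25 e on C2 at the reactant end of the path and reaches a charge of -0.21 e on C2 at the transition state.

How far has each bond come? C3-C2 has made 36% of its change in bond order, and O1-C7 has made 36% of its change in bond order. Put side by side, at the transition state, C3-C2 and O1-C7 are about equally far along. So what is the look of this transition state? The blind forecast that the transition state would be early holds: the saddle point is early.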